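A: The step as drawn is `c12cc(OC)c(OC[CH:8]=[CH2:2])[c:5]c1C[C@]1(O)[C@H]2c2c(cc(cc2)O)OC1>>c12c(cc(cc1)O)OC[C@@]1(Cc3[c:5]4c(c(OC)cc3[C@H]21)OC[C@@H:8]4[CH2:2])O`. C5 is an aryl carbon that carries the radical. One ring neighbour of C5 bears the allyloxy group, and the other bears the methylene of the polycyclic framework. C8 is the internal alkene carbon of the allyl group, and C2 is its terminal methylene carbon.

B: Which bonds change?

A: C8-C5 forms, and C2-C8 drops to a single bond. As drawn, the step is a closure of a five-membered ring by an aryl radical on an allyl group.

B: What would one expect from the structures alone?

A: The forecaster reasoned that the tether would hold C8 close to the radical orbital. It thought the main cost would be rotating the allyl chain to bring the vinyl group over the radical lobe. It argued that the barrier should be low, with an entropic cost added for freezing the side-chain rotations.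

B: And the forming bond?

A: The forecaster expected an early transition state, so that bond should be long there.

B: What does the saddle point look like?

A: The computed structure shows C8-C5 measuring 2.34 Å at the saddle, beside C2-C8 measuring 1.34 Å at the saddle point. The guess of 2.29 Å for C8-C5 was 0.05 Å too short.

B: And the alkene bond on either side?

A: The reactant has a C2-C8 separation of 1.32 Å at the reactant end. The product has a C2-C8 length of 1.48 Å at the product end of the path, with a C8-C5 separation of 1.52 Å in the path's last minimum.

B: How large is the barrier?

A: Barriers count from the minimum at the start of the path, in gas-phase free energy (low modes after Grimme, at 298 K and 1 atm). Behind coordinates and energies stands OrbMol v2 (a neural network potential). The calculation arrives at a 2.6 kcal/mol barrier. The blind forecast of 6.5 kcal/mol for the barrier turned out 3.9 kcal/mol too high. The path began from a single initial conformer.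

B: And the energy of the product?

A: For the whole step, the calculation returns a reaction energy that comes to -33.7 kcal/mol between the path's two minima. The potential was fitted to ωB97M-V with def2-TZVPD.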